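`CC[C@@H:4]([CH:2]=[CH2:5])[O:8][C:7](C)=[CH2:6]>>CC/[CH:4]=[CH:2]/[CH2:5][CH2:6][C:7](C)=[O:8]`

`C[C:7]([O:8][C@@H:4](Cl)[CH:2]=[CH2:5])=[CH2:6]>>C[C:7](=[O:8])[CH2:6][CH2:5]/[CH:2]=[CH:4]/Cl`

One class holds both reactions shown: taken from left to right as drawn, either one is a Claisen-type [3,3]-sigmatropic rearrangement of an allyl vinyl or allyl aryl ether, sulfide or amine.

In both the ethyl member and the chloro member, the same six labelled atoms change their bonds: C4, C2, C5, C6, C7 and O8. On the left-hand side of each stands an allyl vinyl ether: O8 joins C4, which carries the double bond C2-C5, to C7, which carries the double bond C6-C7. On the right-hand side of each stands an open-chain ketone with a carbon-carbon double bond in its chain. The new bond C6-C5 forms, and O8-C4 breaks. C7-O8 rises to a double bond, and C4-C2 rises to a double bond. C6-C7 drops to a single bond, and C2-C5 drops to a single bond. The one group changed sits on C4: an ethyl group in the ethyl member, a chlorine atom in the chloro member. On the left-hand side, that group stands on the carbon that loses its bond to O8. On the right-hand side, it stands on C4 as one end of the new double bond C4-C2.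

A difference of 1.0 kcal/mol or less is too close to call; above that, the lower reaction energy is the more negative or less positive one; the reaction energies compared are electronic ones, for the gas phase; structures are not part of the comparison: reactants and products are those optimised at B3LYP-D3(BJ)/def2-SVP for both levels; both reaction energies are defined alike: the difference between the reactant and the product, each at its lowest located minimum, with the left-hand side subtracted.

Taken at B3LYP-D3(BJ)/def2-SVP, the reaction energy is -19.2 kcal/mol in the ethyl member's case and -17.8 kcal/mol in the chloro member's; the ethyl member's reaction energy is the lower of the two, by 1.4 kcal/mol.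

For the reaction energy at ωB97M-V/def2-TZVP the calculation returns -19.2 kcal/mol for the ethyl member and -18.7 kcal/mol for the chloro member; the two differ by 0.5 kcal/mol: too close to call.

The chloro member's reaction energy less the ethyl member's equals the energy of an exchange on paper, in which the chloro member's reaction runs forwards and the ethyl member's backwards.

The shifts from B3LYP-D3(BJ)/def2-SVP to ωB97M-V/def2-TZVP are 0.0 kcal/mol (the ethyl member) and -0.9 kcal/mol (the chloro member); the difference reads +1.4 kcal/mol at B3LYP-D3(BJ)/def2-SVP and +0.5 kcal/mol at ωB97M-V/def2-TZVP and so changes by 0.9 kcal/mol.

In this class, where 1,459 pairs of 1,490 reactions are counted, this change of level shifts a reaction energy by 1.1 kcal/mol and the difference within a pair by 0.7 kcal/mol, median sizes; in eight pairs out of ten the difference changes by at most 1.5 kcal/mol; 1,071 pairs can be ranked at B3LYP-D3(BJ)/def2-SVP, and at ωB97M-V/def2-TZVP the ranking is unchanged in 929, reversed in 1 and lost, as too close, in 141; this pair was itself counted.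

If the pair is a new one of this class, the difference at ωB97M-V/def2-TZVP can be put equal to the one at B3LYP-D3(BJ)/def2-SVP, a rule that is off by 1.5 kcal/mol or less eight times out of ten; in 929 of the 1,071 ranked pairs the lower member stays the same; the 0.7 kcal/mol of a difference compares with 1.1 kcal/mol for a reaction energy on its own: larger, though not double; agreement between the two settings is counted; the accuracy of either level is a separate matter.

Carried over unchanged, this pair's difference would be off by 0.9 kcal/mol, within the 1.5 kcal/mol allowed; the ethyl member lies lower at B3LYP-D3(BJ)/def2-SVP, while at ωB97M-V/def2-TZVP no lower member can be named.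

How often such an estimate holds was counted on some computed cases of the class; for further cases it may hold less often.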